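`CCOC(=O)C[S:7]C.C1CC1[CH2:4][Br:8]`

Question: how high is the barrier of the step below, and what number does "the barrier" stand for in each kind of energy?

The sulfur S7 of the sulfide `CCOC(=O)CSC` carries a methyl group and a methylene group, and that methylene bears the ethyl ester group. The primary carbon C4 of `[Br:8][CH2:4]C1CC1` carries the cyclopropyl ring and the bromine Br8. The reaction as drawn is `CCOC(=O)C[S:7]C.C1CC1[CH2:4][Br:8]>>CCOC(=O)C[S@@+:7](C)[CH2:4]C1CC1.[Br-:8]`. S7-C4 forms and C4-Br8 breaks in the same step, and two neutral molecules give a sulfonium cation and a bromide anion. As drawn, from left to right, this step is a bimolecular alkylation of a sulfide by an alkyl halide to a sulfonium salt.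

From the structures one would expect the sulfur to attack C4 from the side opposite Br8. The forecaster reasoned that the ester group would pull density away from the sulfur, which should raise the barrier. The forecaster thought that the primary carbon would be open to this attack. It reasoned that the cyclopropyl ring could donate density from its bent bonds, and that this should lower the barrier slightly. Bromide was expected to be a good leaving group. The forecaster expected a barrier ordinary for a sulfide and an alkyl bromide in a polar medium. The forecaster expected the continuum to stabilize the separated ions enough to give a slightly negative reaction energy. It thought the weaker donor strength of the sulfur would temper that gain.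

The level is ωB97M-V/def2-TZVP//B3LYP-D3(BJ)/ma-def2-SVP (with p functions on hydrogen) in a conductor-like polarizable continuum model of acetonitrile and the energies are given in electronic energy, unless something else is named; a barrier is counted from the separated molecules; the geometries were optimised in that medium too. The calculation gives a barrier of 16.1 kcal/mol in electronic energy above the separated molecules at ωB97M-V/def2-TZVP//B3LYP-D3(BJ)/ma-def2-SVP (with p functions on hydrogen) in a conductor-like polarizable continuum model of acetonitrile. The blind forecast of 22.0 kcal/mol for the barrier in electronic energy above the separated molecules at ωB97M-V/def2-TZVP//B3LYP-D3(BJ)/ma-def2-SVP (with p functions on hydrogen) in a conductor-like polarizable continuum model of acetonitrile was 5.9 kcal/mol too high.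

With zero-point energy included, the step faces a barrier of 16.1 kcal/mol in electronic energy with zero-point energy above the separated molecules at ωB97M-V/def2-TZVP//B3LYP-D3(BJ)/ma-def2-SVP (with p functions on hydrogen) in a conductor-like polarizable continuum model of acetonitrile. The next kind of energy is enthalpy, and here the calculation has a barrier of 16.5 kcal/mol in enthalpy above the separated molecules at ωB97M-V/def2-TZVP//B3LYP-D3(BJ)/ma-def2-SVP (with p functions on hydrogen) in a conductor-like polarizable continuum model of acetonitrile. In free energy the step faces a barrier of 27.0 kcal/mol in free energy (harmonic, 1 atm) above the separated molecules at ωB97M-V/def2-TZVP//B3LYP-D3(BJ)/ma-def2-SVP (with p functions on hydrogen) in a conductor-like polarizable continuum model of acetonitrile. Going from electronic energy to free energy (harmonic, 1 atm) at B3LYP-D3(BJ)/ma-def2-SVP (with p functions on hydrogen) in a conductor-like polarizable continuum model of acetonitrile raises the barrier, counted from the separated molecules, by 10.9 kcal/mol.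

The treatment of low modes after Grimme gives each vibration an entropy between that of a harmonic oscillator and that of a free rotor, the closer to the rotor the softer the vibration, while zero-point energy and enthalpy stay harmonic. With that treatment the computed value is a barrier of 28.8 kcal/mol in free energy (low modes after Grimme, 1 atm) above the separated molecules at ωB97M-V/def2-TZVP//B3LYP-D3(BJ)/ma-def2-SVP (with p functions on hydrogen) in a conductor-like polarizable continuum model of acetonitrile. The standard state comes next, and the harmonic treatment there yields a barrier of 25.1 kcal/mol in free energy (harmonic, 1 M) above the separated molecules at ωB97M-V/def2-TZVP//B3LYP-D3(BJ)/ma-def2-SVP (with p functions on hydrogen) in a conductor-like polarizable continuum model of acetonitrile. The treatment after Grimme yields a barrier of 26.9 kcal/mol in free energy (low modes after Grimme, 1 M) above the separated molecules at ωB97M-V/def2-TZVP//B3LYP-D3(BJ)/ma-def2-SVP (with p functions on hydrogen) in a conductor-like polarizable continuum model of acetonitrile.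

What remains is where the step leads. The step has a reaction energy in electronic energy between the minima at the two ends of the path at ωB97M-V/def2-TZVP//B3LYP-D3(BJ)/ma-def2-SVP (with p functions on hydrogen) in a conductor-like polarizable continuum model of acetonitrile that comes to -4.9 kcal/mol. It also has a reaction energy in electronic energy between the minima at the two ends of the path at B3LYP-D3(BJ)/ma-def2-SVP (with p functions on hydrogen) in a conductor-like polarizable continuum model of acetonitrile that comes to -4.3 kcal/mol. The calculation further shows a reaction energy in electronic energy between the separate, relaxed molecules of the two sides at ωB97M-V/def2-TZVP//B3LYP-D3(BJ)/ma-def2-SVP (with p functions on hydrogen) in a conductor-like polarizable continuum model of acetonitrile that comes to -2.8 kcal/mol. The blind forecast of -4.0 kcal/mol for the reaction energy in electronic energy between the separate, relaxed molecules of the two sides at ωB97M-V/def2-TZVP//B3LYP-D3(BJ)/ma-def2-SVP (with p functions on hydrogen) in a conductor-like polarizable continuum model of acetonitrile was 1.2 kcal/mol too low, which counts as a hit.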